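Bonds to make and break in `CC(C)C[C:1]1=[CH:8][O:4][C:6]1(C)C>>CC(C)C[C:1]([CH:8]=[O:4])=[C:6](C)C`: no bond forms between atoms that were apart, and the one bond that breaks is O4-C6. Note to self: every other change is a change of order between atoms already joined. The reactant is a four-membered ring of three carbons and one oxygen, with one carbon-carbon double bond inside the ring. Going round once: C1 and C8 are the doubly bonded pair, O4 links C8 to C6, and C6 closes back onto C1. C1 carries an isobutyl group, joined through its methylene end. C8 carries one hydrogen, C6 carries two methyl groups, and O4 has no substituent. The product is an open-chain aldehyde. C8-O4 rises to a double bond and C1-C6 rises to a double bond, while C8-C1 drops to a single bond. C8 is now the aldehyde carbon, O4 is its carbonyl oxygen, and C6 ends with no oxygen on it.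

Of this reaction's class 58 reactions are computed by us and summarised on a card (the numbers of one class's reactions, counted together); each is, as drawn, a four-electron ring opening of a 2H-oxete; without exception they start from 2H-oxete, 3-methyl-2H-oxete, or a 2,2-dimethyl-2H-oxete with a group at position 3. At ωB97M-V/def2-TZVP//B3LYP-D3(BJ)/def2-SVP in the gas phase, all energies are electronic; a barrier counts from the minimum at the reactant end of the path. 27.9 kcal/mol is the card's median barrier, and 25.6 kcal/mol to 30.1 kcal/mol holds eight of ten of its barriers. For a member left out, the estimate by the others' median lies 1.4 kcal/mol from its calculated barrier on the mean; it comes within two kcal/mol for 76% of the members. The other members' median gives this reaction 27.9 kcal/mol. The calculation on this reaction itself puts the barrier at 29.5 kcal/mol. Among the card's barriers this one lies inside the span that holds eight of ten. Estimate and calculation lie 1.6 kcal/mol apart, the estimate too low; on the mean the card errs by 1.4 kcal/mol, so this miss is about as large. At the saddle point, the card has O4-C6 between 2.06 Å and 2.12 Å in eight of ten reactions and estimates 2.09 Å; calculated: 2.07 Å.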